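`[H]/[N:3]=[C:2](/N)C[CH2:1][C:4](=O)C(=O)O`

Four atoms make up the ring in which the bonds change at the saddle point: C1, C2, N3 and C4. In the starting molecule `[H]/[N:3]=[C:2](/N)C[CH2:1][C:4](=O)C(=O)O` the methylene carbon C1 is bonded to the keto carbon C4, and C2 is the amidine carbon that carries the imine nitrogen N3 and an amino group.

What has to happen within that ring? C1-C4 breaks and N3-C4 forms, so the keto acid unit passes from carbon to nitrogen. C2-C1 forms as well. C2-N3, drawn double in the starting molecule, drops to a single bond.

What does that leave? The product is `N[C:2]1([NH:3][C:4](=O)C(=O)O)C[CH2:1]1`. C1, C2 and the unlabelled methylene carbon between them now form a ring of three carbons. C2 keeps its amino group, and N3 has become the nitrogen of an amide.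

At which level were the structures found? The saddle point and the minima on both sides of it were optimised at B3LYP-D3(BJ)/def2-SVP in the gas phase; every other level enters as a single point on those structures. A word on conventions is due now: what follows is electronic energy at B3LYP-D3(BJ)/def2-SVP in the gas phase wherever nothing else is named, with each barrier counted from the minimum at the reactant end of the path.

How high is the barrier at the geometry's own level, and what do the two other levels make of the same saddle point? According to the calculation, the barrier in electronic energy above the minimum at the reactant end of the path in the gas phase, always with the saddle point and the minima on both sides as optimised at B3LYP-D3(BJ)/def2-SVP, comes to 51.9 kcal/mol at B3LYP-D3(BJ)/def2-SVP, 54.6 kcal/mol at M06-2X/def2-TZVP and 55.3 kcal/mol at ωB97M-V/def2-TZVP.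

How do the two ends of the path stand to each other? The geometry's own level yields a reaction energy in electronic energy between the minima at the two ends of the path at B3LYP-D3(BJ)/def2-SVP in the gas phase that comes to 6.2 kcal/mol. The next level has a reaction energy in electronic energy between the minima at the two ends of the path at M06-2X/def2-TZVP//B3LYP-D3(BJ)/def2-SVP in the gas phase that comes to 3.7 kcal/mol. The third level comes out with a reaction energy in electronic energy between the minima at the two ends of the path at ωB97M-V/def2-TZVP//B3LYP-D3(BJ)/def2-SVP in the gas phase that comes to 5.7 kcal/mol.

How far is each barrier from that of the geometry's own level? For the second level, in electronic energy in the gas phase, the change from B3LYP-D3(BJ)/def2-SVP to M06-2X/def2-TZVP//B3LYP-D3(BJ)/def2-SVP raises the barrier, counted from the minimum at the reactant end of the path, by 2.8 kcal/mol. For the third, in electronic energy in the gas phase, the change from B3LYP-D3(BJ)/def2-SVP to ωB97M-V/def2-TZVP//B3LYP-D3(BJ)/def2-SVP raises the barrier, counted from the minimum at the reactant end of the path, by 3.5 kcal/mol.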